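Let us start at the board with what hangs on the reacting atoms. We draw `C/[CH:9]=[CH:4]/[CH2:6][CH2:2]/[CH:3]=[CH:5]/Br`. A methyl group sits on C9, a bromine sits on C5, and these two carbons are the outer ends of the diene. C4 and C3 carry only hydrogen, and the two methylene carbons C6 and C2 are bonded to each other in the middle. The change we want is `C/[CH:9]=[CH:4]/[CH2:6][CH2:2]/[CH:3]=[CH:5]/Br>>C[C@@H:9]([CH:4]=[CH2:6])[C@@H:5](Br)[CH:3]=[CH2:2]`. C9-C5 forms and C6-C2 breaks. C4-C6 rises to a double bond, C2-C3 rises to a double bond, C9-C4 drops to a single bond and C3-C5 drops to a single bond.

Both routes on our board make and break these same bonds, and on each the six reacting atoms form a ring at the transition state. What tells them apart is the shape of that ring: one path goes through a chair and gives `[CH2:6]=[CH:4][C@H:9](C)[C@@H:5](Br)[CH:3]=[CH2:2]`, the other goes through a boat and gives `[CH2:6]=[CH:4][C@@H:9](C)[C@@H:5](Br)[CH:3]=[CH2:2]`. The two products, as drawn, differ in the configuration at C9.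

The forecaster reasoned that the methyl group and the bromine could both sit pseudo-equatorial in the chair. It reasoned that an open chain would leave C6 and C2 free to stagger in the chair. The boat should eclipse the C6-C2 bond with its neighbours and should point the hydrogens on C4 and C3 at each other. The forecaster thought that the boat would also bring the bromine and the methyl group closer on one face, and that this would add a small penalty on top of the boat's own. The forecaster expected that the chair transition state would lie clearly below the boat. The forecaster judged that the gap would be the usual chair-boat gap of a simple open-chain diene and would be slightly enlarged by the substituents.

What follows is electronic energy at ωB97M-V/def2-TZVP on geometries from B3LYP-D3(BJ)/def2-SVP in the gas phase wherever nothing else is named, with each barrier counted from the reactant at its lowest located minimum. Take the order of the two paths: the blind forecast that the chair path would have the lower barrier holds: the barrier in electronic energy above the reactant at its lowest located minimum at ωB97M-V/def2-TZVP//B3LYP-D3(BJ)/def2-SVP in the gas phase on the boat path, 48.8 kcal/mol, is higher than that on the chair path, 39.4 kcal/mol. The size of the gap is the other matter. The blind forecast of 7.0 kcal/mol for the gap by which the chair path would lie below the other, both barriers taken in electronic energy above the reactant at its lowest located minimum at ωB97M-V/def2-TZVP//B3LYP-D3(BJ)/def2-SVP in the gas phase, came out 2.4 kcal/mol too small.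

The chair path is favoured over the boat path, of the paths computed. Stated as a single figure, the barrier in electronic energy above the reactant at its lowest located minimum at ωB97M-V/def2-TZVP//B3LYP-D3(BJ)/def2-SVP in the gas phase of the boat path lies 9.4 kcal/mol above that of the chair path. A second pair of barriers belongs on the board: the barrier in electronic energy above the reactant at its lowest located minimum at B3LYP-D3(BJ)/def2-SVP in the gas phase on the boat path, 41.2 kcal/mol, is higher than that on the chair path, 33.7 kcal/mol. At the end of each path stand the products, and the reaction energy in electronic energy between the separate, relaxed molecules of the two sides at ωB97M-V/def2-TZVP//B3LYP-D3(BJ)/def2-SVP in the gas phase on the chair path, 0.4 kcal/mol, and that on the boat path, -0.2 kcal/mol, are about the same.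

Now we want to look inside the two saddle points. Bond orders are Wiberg bond orders in the IAO basis and charges are IAO charges, at B3LYP-D3(BJ)/def2-SVP. Look at the chair, where C6-C2 at the chair transition state, 2.15 Å, is longer than C9-C5, 2.11 Å. Then we turn to the boat, where C9-C5 at the boat transition state, 2.29 Å, and C6-C2, 2.32 Å, are about the same. Taking the progress of each bond in this structure, at the boat transition state, C6-C2 is further along than C9-C5. As for where each saddle point stands between reactant and product, the transition state is central in both paths.

Next we set the two structures side by side, one question at a time. On the charges, the two paths are about the same in the charge on C9, the charge on C6 and the charge on C2, all at the transition state. For the carbon bearing the bromine, the charge on C5 at the chair transition state, -0.18 e, is more positive than that at the boat transition state, -0.21 e. For the breaking bond, C6-C2 at the boat transition state, 2.32 Å, is longer than that bond at the chair transition state, 2.15 Å. For the forming bond, C9-C5 at the chair transition state, 2.11 Å, is shorter than that bond at the boat transition state, 2.29 Å.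

And the C9-C5 distance at the transition state beside the barrier?

In this pair the lower barrier in electronic energy above the reactant at its lowest located minimum at ωB97M-V/def2-TZVP//B3LYP-D3(BJ)/def2-SVP in the gas phase goes with the shorter C9-C5 distance at the transition state.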